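Question: follow the cycloaddition `Clc1ccccc1[C:6]#[N+:9][O-:4].O=C[C:8](Cl)=[CH2:1]>>O=C[C@@:8]1(Cl)[C:6](c2ccccc2Cl)=[N:9][O:4][CH2:1]1` along its computed path and say where the transition state lies, how high the barrier is and how the two new bonds develop.

At the reactant end there are two separate molecules. The first is `Clc1ccccc1[C:6]#[N+:9][O-:4]`, in which a chlorophenyl ring carries C6, C6 is drawn with a triple bond to the positively charged N9, and N9 carries the negatively charged O4. The second is `O=C[C:8](Cl)=[CH2:1]`, in which C8 bears a chlorine atom and an aldehyde group and is drawn with a double bond to the methylene carbon C1. The product is `O=C[C@@:8]1(Cl)[C:6](c2ccccc2Cl)=[N:9][O:4][CH2:1]1`, a ring of five atoms as drawn, made of C8, C6, N9, O4 and C1.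

Reading the drawings against each other gives the list of changes. C6-C8 forms and O4-C1 forms. C6-N9 drops to a double bond, and C8-C1 drops to a single bond. The aldehyde group, both chlorine atoms and the aryl ring are carried along unchanged. At the transition state the reacting atoms form a ring of five atoms, and the aldehyde carbonyl group is s-trans to the reacting C8-C1 double bond.

Three questions are open. Where on the path does the transition state lie? How high is the barrier? Do the bonds change in a single sweep or in separate phases?

Some conventions are needed to follow the path. For the energies, what follows is electronic energy at B3LYP-D3(BJ)/def2-SVP in the gas phase wherever nothing else is named, with each barrier counted from the complex of the two partners. For the bonding, the bond orders are of Wiberg's kind, in the IAO basis and the charges are IAO charges.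

The place to look near the start of the stretch is the pair of gaps between the two molecules, carbon to carbon and oxygen to carbon. In the calculation, at 2% of the stretch of the path in which the bonds change the electronic energy at B3LYP-D3(BJ)/def2-SVP in the gas phase is 6.6 kcal/mol above the complex of the two partners, with C6-C8 at 2.67 Å (bond order 0.04), O4-C1 at 2.41 Å (0.08).

Next comes the position of the top of the profile. The computed path shows that the transition state lies at 42% of the stretch of the path in which the bonds change, and judged by how far the bond changes have come, the transition state is early. The same two contacts are the thing to read there: at 42% of the stretch of the path in which the bonds change the electronic energy at B3LYP-D3(BJ)/def2-SVP in the gas phase is 15.6 kcal/mol above the complex of the two partners, with C6-C8 at 2.26 Å (bond order 0.26), O4-C1 at 2.03 Å (0.37).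

As for the course of the bond changes, along the path the bonds change in one stage. For each new bond a midpoint can be located: C6-C8 is half changed at 60% of the stretch of the path in which the bonds change, and O4-C1 is half changed at 51% of that stretch.

Beyond the top, the two contacts and the energy are again what to inspect. On the product side, at 77% of the stretch of the path in which the bonds change the electronic energy at B3LYP-D3(BJ)/def2-SVP in the gas phase is 0.4 kcal/mol below the complex of the two partners, with C6-C8 at 1.87 Å (bond order 0.68), O4-C1 at 1.69 Å (0.76).

There remains the height of the climb. The path's own level yields a barrier in electronic energy above the complex of the two partners at B3LYP-D3(BJ)/def2-SVP in the gas phase that comes to 15.6 kcal/mol. A single-point energy on the same geometries leads to a barrier in electronic energy above the complex of the two partners at ωB97M-V/def2-TZVP//B3LYP-D3(BJ)/def2-SVP in the gas phase that comes to 17.0 kcal/mol.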